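`CC[CH:5]=[N+:1]=[N-:3].CC(C)[C:6]#[C:8]C`

An ethyl group and a hydrogen sit on C5, the carbon end of the diazo unit, with N1 in the middle and N3 at the far end; the alkyne carries an isopropyl group on C6 and a methyl group on C8: `CC[CH:5]=[N+:1]=[N-:3].CC(C)[C:6]#[C:8]C>>CC[C@H:5]1[N:1]=[N:3][C:6](C(C)C)=[C:8]1C`. As drawn, from left to right, this step is a 1,3-dipolar cycloaddition of a diazo compound to an alkyne. C5-C8 and N3-C6 form, so a ring of five atoms closes through C5, N1, N3, C6 and C8. C5-N1 drops to a single bond, and the triple bond C8-C6 drops to a double bond.

The forecaster reasoned that neither partner had a conjugating group to help. It expected no strong push toward a low barrier. It expected the isopropyl group on C6 and the methyl group on C8 to add some cost as the dipole bent. The forecaster expected a barrier above that of the simplest parent reaction. For the overall energy, the forecaster reasoned that two strong sigma bonds replaced two pi bonds, so the step should be strongly downhill. It expected the loss of the linear dipole and the new ring to temper this somewhat.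

To put energies on the step: here the level is ωB97M-V/def2-TZVP//B3LYP-D3(BJ)/def2-SVP in the gas phase, energies are told in electronic energy and a barrier is measured from the separated molecules, save where something else is named. The calculation gives a 16.9 kcal/mol barrier above the separated molecules, in electronic energy at ωB97M-V/def2-TZVP//B3LYP-D3(BJ)/def2-SVP in the gas phase. The blind forecast of 19.0 kcal/mol for the barrier in electronic energy above the separated molecules at ωB97M-V/def2-TZVP//B3LYP-D3(BJ)/def2-SVP in the gas phase was 2.1 kcal/mol too high.

Zero-point energy is the vibrational energy that a molecule keeps even at absolute zero. Including that term yields an 18.1 kcal/mol barrier above the separated molecules, in electronic energy with zero-point energy at ωB97M-V/def2-TZVP//B3LYP-D3(BJ)/def2-SVP in the gas phase. At B3LYP-D3(BJ)/def2-SVP in the gas phase, electronic energy with zero-point energy in place of electronic energy raises the barrier, counted from the separated molecules, by 1.2 kcal/mol. The next kind of energy, enthalpy, comes to a 17.5 kcal/mol barrier above the separated molecules, in enthalpy at ωB97M-V/def2-TZVP//B3LYP-D3(BJ)/def2-SVP in the gas phase. At B3LYP-D3(BJ)/def2-SVP in the gas phase, enthalpy in place of electronic energy moves the barrier, counted from the separated molecules, by 0.6 kcal/mol: the two values count as about the same. Free energy then brings a 31.7 kcal/mol barrier above the separated molecules, in free energy (harmonic, 1 atm) at ωB97M-V/def2-TZVP//B3LYP-D3(BJ)/def2-SVP in the gas phase. At B3LYP-D3(BJ)/def2-SVP in the gas phase, free energy (harmonic, 1 atm) in place of electronic energy raises the barrier, counted from the separated molecules, by 14.8 kcal/mol. The treatment of low modes leads to a 31.7 kcal/mol barrier above the separated molecules, in free energy (low modes after Grimme, 1 atm) at ωB97M-V/def2-TZVP//B3LYP-D3(BJ)/def2-SVP in the gas phase. A change of standard state gives a 29.8 kcal/mol barrier above the separated molecules, in free energy (harmonic, 1 M) at ωB97M-V/def2-TZVP//B3LYP-D3(BJ)/def2-SVP in the gas phase. With both changes in place, the saddle point stands at a 29.8 kcal/mol barrier above the separated molecules, in free energy (low modes after Grimme, 1 M) at ωB97M-V/def2-TZVP//B3LYP-D3(BJ)/def2-SVP in the gas phase.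

The electronic energy can also be recomputed on fixed structures. Keeping the structures of the saddle point and of the minima on both sides as B3LYP-D3(BJ)/def2-SVP gave them, the barrier in electronic energy above the separated molecules in the gas phase is 13.6 kcal/mol at B3LYP-D3(BJ)/def2-SVP, 13.4 kcal/mol at PBE0-D3(BJ)/def2-SVP, 17.4 kcal/mol at ωB97X-D/6-311+G(d,p), 16.8 kcal/mol at ωB97X-D/def2-SVP and 16.9 kcal/mol at ωB97M-V/def2-TZVP. Each of these values can be set against the one from the level that supplied the geometry. First, going from B3LYP-D3(BJ)/def2-SVP to PBE0-D3(BJ)/def2-SVP//B3LYP-D3(BJ)/def2-SVP, in electronic energy in the gas phase, moves the barrier, counted from the separated molecules, by 0.2 kcal/mol: the two values count as about the same. Next, going from B3LYP-D3(BJ)/def2-SVP to ωB97X-D/def2-SVP//B3LYP-D3(BJ)/def2-SVP, in electronic energy in the gas phase, raises the barrier, counted from the separated molecules, by 3.2 kcal/mol. Finally, going from B3LYP-D3(BJ)/def2-SVP to ωB97X-D/6-311+G(d,p)//B3LYP-D3(BJ)/def2-SVP, in electronic energy in the gas phase, raises the barrier, counted from the separated molecules, by 3.8 kcal/mol.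

The path ends with a reaction energy of -52.9 kcal/mol between the minima at the two ends of the path, in electronic energy at ωB97M-V/def2-TZVP//B3LYP-D3(BJ)/def2-SVP in the gas phase. The geometry's own level has a reaction energy of -48.8 kcal/mol between the minima at the two ends of the path, in electronic energy at B3LYP-D3(BJ)/def2-SVP in the gas phase. The two sides also show a reaction energy of -59.2 kcal/mol between the separate, relaxed molecules of the two sides, in electronic energy at ωB97M-V/def2-TZVP//B3LYP-D3(BJ)/def2-SVP in the gas phase. The blind forecast of -38.0 kcal/mol for the reaction energy in electronic energy between the separate, relaxed molecules of the two sides at ωB97M-V/def2-TZVP//B3LYP-D3(BJ)/def2-SVP in the gas phase was 21.2 kcal/mol too high.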